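A: Begin with the drawn structures: `c1(/[CH:3]=[CH:6]/S(=O)(N[C@@H]2C(N(c3c(c4CCNCc4cc3)F)CC2)=O)=O)ccc(s1)Cl.[cH:1]1[cH:8][cH:5][cH:7]o1>>c1(ccc([C@@H:3]2[C@@H:6](S(=O)(=O)N[C@@H]3C(=O)N(CC3)c3ccc4CNCCc4c3F)[C@H:7]3O[C@@H:1]2[CH:8]=[CH:5]3)s1)Cl`. On the left stand the substrate and the furan.

B: What does the substrate offer?

A: The double bond C6-C3. A sulfonyl group sits on C6, and a chlorothiophene ring sits on C3.

B: And the furan?

A: Its oxygen is bonded to C1 and C7. C1 is bonded to C8, C8 to C5, and C5 to C7.

B: What differs on the right?

A: C3-C1 forms and C6-C7 forms, so two new bonds join the molecules. The oxygen bridges C1 and C7. C6-C3, C1-C8 and C5-C7 drop to single bonds, and C8-C5 becomes double.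

Read left to right, the step is a Diels-Alder reaction.

B: What did the blind reasoning make of the barrier?

A: The forecaster saw the structures, the changing bonds, the method and the questions, but no number. The forecaster reasoned that the furan would have to give up its aromatic stabilisation. It reasoned that this would weigh on the barrier. The forecaster expected the sulfonyl group to lower the acceptor orbital of the alkene. It judged that group a weaker activator than a carbonyl or nitro group. The forecaster thought that the conjugation of the thienyl group would be lost on reaction at a cost in energy. It argued that the large substrate could gain dispersion contact with the furan in the gas phase. From these points the forecaster inferred a figure for the barrier.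

B: And the two new bonds?

A: The forecaster reasoned that electron flow from the furan would go into C3, the position beta to the sulfonyl group. It reasoned that negative charge would build on C6 next to that group. The forecaster expected C3-C1 to be the more advanced bond and C6-C7 the less advanced one. It judged that the thienyl ring would compete only weakly at C3. It expected a shorter C3-C1 and a longer C6-C7 in the transition state.

B: Now the calculation.

A: Behind both geometries and energies stands OrbMol v2 (a neural network potential). The potential mimics ωB97M-V with def2-TZVPD. A small network taught on related steps at the potential's target DFT level corrected geometries and energies alike. For the energies, gas-phase electronic energy is meant, counted from the separate molecules.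

B: How do the two sides compare?

A: The calculation puts them at a reaction energy that comes to -15.5 kcal/mol between the isolated, relaxed molecules of the two sides.

B: And the barrier?

A: The step has a 17.8 kcal/mol barrier, and the blind guess of 18.0 kcal/mol for the barrier lay 0.2 kcal/mol too high. The barrier is that of one starting conformer.

B: Now the bonds.

A: GFN2-xTB supplied the Wiberg bond orders and the charges.

B: What does the saddle point look like in those terms?

A: The new bonds show C3-C1 with a bond order of 0.31 at the transition state and C6-C7 with a bond order of 0.36. The alkene bond appears as C6-C3 with a bond order of 1.44. The furan carbons give C1-C8 with a bond order of 1.33, C8-C5 with a bond order of 1.53 and C5-C7 with a bond order of 1.31.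

B: And the distances?

A: In the product the new bonds measure C3-C1 at 1.57 Å at the path's end and C6-C7 at 1.56 Å at the path's product end. The computed saddle point shows C3-C1 of length 2.16 Å at the transition state, and the guess of 2.08 Å for C3-C1 came out 0.08 Å too short.

B: The other new bond?

A: The same structure shows C6-C7 of length 2.12 Å at the saddle point, and the guess of 2.40 Å for C6-C7 lay 0.28 Å too long. The sulfonyl group on the alkene lies away from the diene (exo), and the other approach is not told here.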